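`[Rh+2:2]<-1<-2<-3<-4([O:4]C(C)=[O:1])(<-[cH-]5[cH]1[cH]4[cH]2[cH]53)<-[n:3]1c(cc(nc1-c1[cH:6]cccn1)C)Oc1ccc(cc1)Cl`

What stays the same on both sides of this step is the ligand skeleton: a pyrimidine ring carrying a methyl group, a chlorophenoxy group and a pyridine ring, with N3 of the pyrimidine on Rh2 throughout. You asked where the hydrogen on the pyridine ring goes, and the step itself is the place to look: `[Rh+2:2]<-1<-2<-3<-4([O:4]C(C)=[O:1])(<-[cH-]5[cH]1[cH]4[cH]2[cH]53)<-[n:3]1c(cc(nc1-c1[cH:6]cccn1)C)Oc1ccc(cc1)Cl>>[Rh+2:2]1<-2<-3<-4<-5(<-[n:3]6c(Oc7ccc(Cl)cc7)cc(nc6-c6[c:6]1cccn6)C)(<-[cH]1[cH]5[cH]2[cH-]4[cH]31)<-[O:4]=C([OH:1])C`. The drawing shows a metalation of an aromatic carbon by rhodium, with the proton passed to a bound carboxylate. Now read the labels. As drawn, Rh2-C6 and H6-O1 form, and C6-H6 breaks. The source of geometries and energies is the neural network potential OrbMol v2.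

At the start Rh2 bears cyclopentadienyl and acetate. O4 is the acetate oxygen on the metal, and O1 is its partner, with no bond to Rh2. C6 is a ring carbon of the pyridine, next to the carbon that joins the pyridine to the pyrimidine. After the step the acetate has become acetic acid, still on Rh2 through O4, while C6 and N3 together hold the metal in a chelate ring and the pyridine nitrogen stays free.

Some things the drawing leaves open. Does C6 already reach the metal before the step begins? Though it is not drawn, at the start C6 is in contact with Rh2. Does the barrier include the opening of the acetate chelate? Opening the carboxylate chelate comes before this step and is not in the barrier. What charge does the whole carry, and is a partner ion present? The system bears one positive charge in all, with no counterion.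

With those settled, walk the points in order, beginning with the bond the metal gains. Rh2-C6 runs from 2.50 Å in the starting form to 2.21 Å at the top of the barrier and to 2.03 Å in the final form. Then watch the hydrogen leave its carbon. In the starting form C6-H6 is 1.08 Å, at the top of the barrier 1.27 Å. Now see it arrive on oxygen. At the top of the barrier H6-O1 is 1.41 Å, in the final form 0.98 Å. The atoms sharing the hydrogen give an angle of their own. The angle C6-H6-O1 is 165° at the top of the barrier. The acetate stays attached through the whole move. Rh2-O4 is 2.03 Å in the starting form, 2.07 Å at the top of the barrier and 2.15 Å in the final form. Angles at the metal complete the picture. The angle O4-Rh2-C6 is 101° at the top of the barrier, and the angle N3-Rh2-C6 moves from 78° at the top of the barrier to 79° in the final form.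

Now the energies, and first where they come from. OrbMol v2 was fitted to ωB97M-V/def2-TZVPD, and a small network trained at this level on like steps corrected its electronic energies. A note before you read them: zero-point energy is left out of the electronic energies, while a hydrogen moves in this step. The scale is gas-phase electronic energy, from the starting minimum. From that zero, the step crosses an 8.3 kcal/mol barrier. The barrier comes from a single starting conformer. The step ends 11.9 kcal/mol below its start. Together these leave 20.2 kcal/mol for the reverse step.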